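How high is the barrier for this step, and how long are the two changing bonds at its transition state: `CCC[N:2](CC(N1[C@@H](CC(c2cc3c(oc2=O)cccc3)=N1)c1ccccc1)=O)CCC[CH2:7][Br:9]>>C(C(N1[C@@H](CC(c2c(=O)oc3c(cccc3)c2)=N1)c1ccccc1)=O)[N+:2]1(CCC)CCC[CH2:7]1.[Br-:9]`?

The forecaster reasoned that charge would separate, with a neutral molecule giving an ion pair. The drawing shows a ring closure in which an amine displaces bromide from its own chain. Let us read the structures patiently. In the reactant N2 bears a propyl group, a methylene beside the carbonyl, and a chain of four carbons whose terminal carbon C7 bears Br9. N2-C7 forms and C7-Br9 breaks. The product carries a five-membered ring and a positive charge on nitrogen, and bromide stands beside it.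

Now take the barrier. The forecaster reasoned that separating charge in the gas phase would cost energy. It reasoned that closing a five-membered ring should help, with C7 a primary carbon and bromide a good leaving group. The forecaster expected few rotors to freeze in the closure. The forecaster thought that the tether would bend the nitrogen-carbon-bromine angle at some cost. It also reasoned that the propyl group and the amide-linked methylene should make the nitrogen a weaker nucleophile. The forecaster expected the large polar portion of the molecule to offset part of this. It reasoned that polarised hydrogens could meet the departing bromide and that the carbonyl dipole could ease the new ammonium charge. The forecaster concluded that the barrier would stand below that of the same kind of attack between two separate molecules. For the geometry, the forecaster reasoned that separating charge would demand a strongly stretched carbon-bromine bond. The forecaster expected the forming nitrogen-carbon bond to be fairly advanced as well.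

Now we can turn to the calculation. Energies and geometries come from a neural network potential named OrbMol v2. Values are gas-phase free energy (298 K, 1 atm, low modes treated after Grimme), measured from the reactant-side minimum. The calculation gives a barrier of 25.7 kcal/mol. The blind forecast of 23.0 kcal/mol for the barrier lay 2.7 kcal/mol too low. The step also comes with a reaction energy of 5.6 kcal/mol between the path's two minima, where the products remain together as an ion pair. The barrier rests on one starting conformer.

Next, look at the two bonds. GFN2-xTB supplied the bond orders, of Wiberg's kind. The saddle point shows a bond order of 0.29 for N2-C7 in the transition structure and a bond order of 0.56 for C7-Br9. For the new bond, the computed structures have N2-C7 measuring 1.52 Å at the product end, and beside it stands N2-C7 at 2.13 Å in the transition structure. The guess of 2.10 Å for N2-C7 turned out 0.03 Å too short. For the bond to bromine, the computed structures have C7-Br9 measuring 1.96 Å at the start of the path, and beside it stands C7-Br9 at 2.49 Å at the saddle. The guess of 2.50 Å for C7-Br9 was 0.01 Å too long. The potential imitates ωB97M-V with def2-TZVPD. The uphill reaction energy belongs to the gas phase. A polar solvent stabilises the ammonium and bromide ions, and there such a ring closure runs downhill.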